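`O=[C:2]1[CH2:4][CH:7]=[CH:3][C@@H:5](c2ccncc2)[O:8]1`

What becomes of C4-C2 and C5-O8, the two bonds that have to break, and which bonds around them change their order? Take the step as drawn: `O=[C:2]1[CH2:4][CH:7]=[CH:3][C@@H:5](c2ccncc2)[O:8]1>>O=[C:2]=[O:8].c1cc(/[CH:5]=[CH:3]\[CH:7]=[CH2:4])ccn1`. The step drawn here, read from left to right, is a retro-hetero-Diels-Alder loss of carbon dioxide from a 3,6-dihydro-2-pyranone to a diene.

Start with the reactant, `O=[C:2]1[CH2:4][CH:7]=[CH:3][C@@H:5](c2ccncc2)[O:8]1`. What is in its ring? Six atoms, in this sequence: C2, C4, C7, C3, C5, O8, and back to C2. C2 is the carbonyl carbon: it carries an oxygen outside the ring by a double bond, and it is singly bonded to the ring oxygen O8 and to the methylene carbon C4. C4 bears two hydrogens and links C2 to the ring's carbon-carbon double bond, C7-C3, whose two carbons bear one hydrogen each. C5 is the stereocentre: it stands between C3 and O8, and it bears one hydrogen and a pyridine ring, joined through the carbon opposite the pyridine nitrogen. The pyridine ring has no bond among those that change.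

What has to happen at these atoms? C4-C2 breaks and C5-O8 breaks, and no bond forms between atoms that were apart in the reactant. C7-C3 drops to a single bond. C4-C7 rises to a double bond, C3-C5 rises to a double bond, and O8-C2 rises to a double bond. What comes out? C2 now bears two doubly bonded oxygens, in carbon dioxide, `O=C=O`. The rest is the open-chain diene `[CH2:4]=[CH:7]/[CH:3]=[CH:5]\c1ccncc1`, with a methylene end at C4 and the pyridine ring at the other end, on C5. Its C3-C5 double bond is drawn cis, with the pyridine ring and C7 on the same side, and the stereocentre is gone.

Counted from the reactant at its lowest located minimum: electronic energies, gas phase, geometries from B3LYP-D3(BJ)/def2-SVP throughout. 47.4 kcal/mol at M06-2X/def2-TZVP, 46.7 kcal/mol at ωB97M-V/def2-TZVP: this step's barrier moves by -0.7 kcal/mol between the two. Of its class 476 steps are computed alike: for them that move has a median of -1.4 kcal/mol, and eight of ten lie between -1.8 kcal/mol and -0.9 kcal/mol: this step lies over the upper end of that span. In eight of ten or more of these steps the class's median, added to the barrier at M06-2X/def2-TZVP, gave the barrier at ωB97M-V/def2-TZVP to within 0.5 kcal/mol: on a next step of the class computed alike allow for that much. Tried on this step: 46.0 kcal/mol expected, 46.7 kcal/mol found at ωB97M-V/def2-TZVP: off by 0.7 kcal/mol, outside the allowance.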